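I start with the drawing: `N#Cc1ccc([N:8]=[N+:3]=[N-:9])cc1.C[C:7](C)=[CH:4][N+](=O)[O-]>>C[C:7]1(C)[N:9]=[N:3][N:8](c2ccc(C#N)cc2)[C@@H:4]1[N+](=O)[O-]`. N8 carries an aryl ring, and that ring has a cyano group opposite N8. N3 stands in the middle of the azide and bears a formal plus charge. N9 is the terminal nitrogen and bears a formal minus charge. On the other partner, C4 carries one hydrogen and the nitro group. C7 carries two methyl groups and no hydrogen. That is all the substitution I need.

As drawn, from left to right, this step is a 1,3-dipolar cycloaddition of an azide to an alkene.

I take the bonds now. N8 and N9 are the two ends of the azide. C4 and C7 are the two ends of the alkene. Two bonds form. N8-C4 forms, so the nitrogen with the aryl ring ends up on the carbon with the nitro group. N9-C7 forms, so the terminal nitrogen ends up on the carbon with the two methyl groups. C4-C7 drops to a single bond. N8-N3 drops to a single bond. The drawn product has a ring of five atoms. N3 stays between N8 and N9. The formal charges of the azide are gone from the product, and the nitro group keeps its own. The aryl ring and its cyano group are drawn alike on both sides.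

That is the drawing done. Now I need a footing for the numbers. Unless the sentence names something else, read every energy as electronic energy at B3LYP-D3(BJ)/def2-SVP in the gas phase and every barrier as measured from the complex of the two partners. Bond orders are Wiberg bond orders in the IAO basis.

I look at N8-C4 and N9-C7 along the computed path. 25% of the way along the stretch of the path in which the bonds change, the electronic energy at B3LYP-D3(BJ)/def2-SVP in the gas phase lies 19.6 kcal/mol above the complex of the two partners; N8-C4 measures 2.32 Å (bond order 0.15), N9-C7 measures 2.22 Å (0.20).

Where does the transition state lie? The transition state is reached at 44% of the stretch of the path in which the bonds change.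

How far have the bond changes come there? Judged by how far the bond changes have come at the transition state, 38% on average (under 40% early, over 60% late), the transition state is early; the per cent of the stretch says where it lies on the way, which is another measure.

How high is the climb to it? The calculation finds a barrier of 22.8 kcal/mol at B3LYP-D3(BJ)/def2-SVP in the gas phase, in electronic energy, above the complex of the two partners. Beside it stands a barrier of 26.4 kcal/mol at ωB97M-V/def2-TZVP//B3LYP-D3(BJ)/def2-SVP in the gas phase, in electronic energy, above the complex of the two partners.

Along the path the bonds change in one stage.

Now I return to N8-C4 and N9-C7. 99% of the way along the stretch of the path in which the bonds change, the electronic energy at B3LYP-D3(BJ)/def2-SVP in the gas phase lies 6.5 kcal/mol below the complex of the two partners; N8-C4 measures 1.54 Å (bond order 0.93), N9-C7 measures 1.51 Å (0.94).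

The point at 99% of that stretch is not the path's end: its energy stands 14.3 kcal/mol above the minimum at the product end of the path. The calculation gives the step a reaction energy of -20.8 kcal/mol at B3LYP-D3(BJ)/def2-SVP in the gas phase, in electronic energy, between the minima at the two ends of the path.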